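A: Start at the reactant end of the path, with the whole step as drawn: `CC(C)(C)/[CH:6]=[O+:9]/[BH3-:7]>>CC(C)(C)[CH2:6][O:9][BH2:7]`.

B: Read the left side for me, atom by atom.

A: C6 carries a tert-butyl group and one hydrogen, and it is doubly bonded to O9. O9 is joined to B7, which holds three hydrogens, H7 among them. O9 bears the positive formal charge and B7 the negative one.

B: Now the right side.

A: The former H7 stands on C6, which now carries two hydrogens beside the tert-butyl group. B7 holds the two hydrogens that remain to it. Neither O9 nor B7 bears a formal charge any more.

B: So H7-C6 forms, B7-H7 breaks, and C6-O9 drops to a single bond.

A: Yes. C6 and B7 are not bonded to each other in the drawing. O9 stands between them, so H7 passes from one neighbour of O9 to the other.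

B: And the chain of B7, O9 and C6 stays intact on both sides as drawn, with the tert-butyl group still on C6.

A: The step drawn here, read from left to right, is a hydride shift from boron to carbon in the Lewis adduct of a borane and a carbonyl compound.

B: What does an energy mean in what comes next?

A: Unless something else is named, an energy here is an electronic energy at B3LYP-D3(BJ)/def2-SVP in the gas phase, and a barrier is counted from the minimum at the reactant end of the path.

B: And a bond order?

A: By bond order is meant the Wiberg bond order in the IAO basis.

B: Then go along the path. Look at H7-C6 and B7-H7.

A: 2% into the stretch of the path in which the bonds change, the electronic energy at B3LYP-D3(BJ)/def2-SVP in the gas phase stands at 15.3 kcal/mol above the minimum at the reactant end of the path; H7-C6 is 2.11 Å long (bond order 0.06), B7-H7 is 1.24 Å long (0.89).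

B: Where does the transition state lie?

A: The transition state comes at 3% of the stretch of the path in which the bonds change.

B: How far have the bond changes come there?

A: Judged by how far the bond changes have come at the transition state, 6% on average (under 40% early, over 60% late), the transition state is early; the per cent of the stretch says where it lies on the way, which is another measure.

B: How high is the transition state?

A: Its height is a barrier in electronic energy above the minimum at the reactant end of the path at B3LYP-D3(BJ)/def2-SVP in the gas phase that comes to 15.3 kcal/mol. Beside it stands a barrier in electronic energy above the minimum at the reactant end of the path at ωB97M-V/def2-TZVP//B3LYP-D3(BJ)/def2-SVP in the gas phase that comes to 13.6 kcal/mol. The path runs in one stage.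

B: Take H7-C6 and B7-H7 once more, with H7 on its way to C6.

A: 99% into the stretch of the path in which the bonds change, the electronic energy at B3LYP-D3(BJ)/def2-SVP in the gas phase stands at 13.1 kcal/mol below the minimum at the reactant end of the path; H7-C6 is 1.12 Å long (bond order 0.88), B7-H7 is 2.01 Å long (0.04). At 99% of that stretch the path is not yet at its end: the energy there lies 24.3 kcal/mol above the minimum at the product end of the path. The step has a reaction energy of -37.4 kcal/mol in electronic energy between the minima at the two ends of the path at B3LYP-D3(BJ)/def2-SVP in the gas phase.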